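What barrier does the step `[CH:5]#[N+:8][S-:3].CC(C)C(=O)[CH:4]=[CH2:9]>>CC(C)C(=O)[C@@H:4]1[CH:5]=[N:8][S:3][CH2:9]1` face, how long are its forming bonds at the transition state, and what does that transition state look like?

The forecaster thought that the ketone would leave the alkene electron-poor and that the nitrile sulfide would be an electron-rich, highly reactive dipole. The step drawn here, read from left to right, is a 1,3-dipolar cycloaddition of a nitrile sulfide to an alkene. Partner A is `[CH:5]#[N+:8][S-:3]`, which bears S3, C5 and N8, and partner B is `[CH2:9]=[CH:4]C(=O)C(C)C`, which bears C4 and C9.

In partner A, S3 sits on N8, and N8 is joined by a triple bond to C5, with a formal positive charge on N8 and a formal negative charge on S3. In partner B, C4 carries the isopropyl ketone and is joined by a double bond to the terminal carbon C9. Two bonds form, C5-C4 and S3-C9, the triple bond C5-N8 drops to a double bond, and the double bond C4-C9 drops to a single bond. The product `CC(C)C(=O)[C@@H]1C=NSC1` holds a five-membered ring with sulfur and nitrogen side by side.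

The forecaster reasoned that the frontier gap between such partners should be small. It reasoned that a small gap should keep the barrier down. The forecaster argued that turning a high-energy dipole into a ring with two new sigma bonds should make the step strongly exothermic. A step of that kind should pass through an early transition state with both forming bonds still long. The forecaster expected S3-C9 to be the longer of the two, assuming sulfur-carbon bonds to be intrinsically long.

Now to the geometry of the saddle point. The optimised structure has C5-C4 at 2.27 Å at the transition state. The forecast of 2.30 Å for C5-C4 was 0.03 Å too long, which counts as a hit. On the sulfur side of the ring the calculation places S3-C9 at 2.69 Å. The forecast of 2.50 Å for S3-C9 was 0.19 Å too short. The reference for these distances is C5-C4 at 1.52 Å at the product end of the path and S3-C9 at 1.86 Å.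

By bond order is meant the Wiberg bond order in the IAO basis, by charge the IAO charge, at B3LYP-D3(BJ)/def2-SVP. The two new bonds carry a bond order of 0.25 for C5-C4 at the transition state and a bond order of 0.29 for S3-C9. The bonds of the two partners stand at a bond order of 2.26 for C5-N8 and a bond order of 1.60 for C4-C9. C5-C4 has made 25% of its change in bond order, and S3-C9 has made 30% of its change in bond order. On average the two forming bonds stand at 27% of their change in bond order. As for the look of the saddle point, the blind forecast that the transition state would be early holds: this is an early transition state. At the transition state, S3-C9 and C5-C4 are about equally far along. Seen as a whole, the path runs in one stage.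

Charge moves between the partners as well: partner A has given up 0.08 e of charge at the transition state, and partner B has taken up 0.08 e of charge at the transition state. Among the reacting atoms the calculation shows S3 with a charge of -0.09 e at the reactant end of the path and S3 with a charge of 0.05 e at the transition state. Between the frontier orbitals of the separate partners, the gap from the HOMO of partner A to the LUMO of partner B at B3LYP-D3(BJ)/def2-SVP, 4.5 eV, is smaller than the gap from the HOMO of partner B to the LUMO of partner A at B3LYP-D3(BJ)/def2-SVP, 6.2 eV.

The energies remain. Energies are given in electronic energy at B3LYP-D3(BJ)/def2-TZVP//B3LYP-D3(BJ)/def2-SVP in the gas phase, unless something else is named, and a barrier is counted from the separated molecules. Bending the partners into shape has its price: the electronic distortion energy of partner B at B3LYP-D3(BJ)/def2-SVP in the gas phase, 4.1 kcal/mol, is smaller than that of partner A, 13.0 kcal/mol. Against that distortion stands an electronic interaction energy of -17.0 kcal/mol between the two distorted partners at the transition state at B3LYP-D3(BJ)/def2-SVP in the gas phase. Over the whole step there is a -42.7 kcal/mol reaction energy in electronic energy between the separate, relaxed molecules of the two sides at B3LYP-D3(BJ)/def2-TZVP//B3LYP-D3(BJ)/def2-SVP in the gas phase. The climb from the encounter of the partners comes out as a barrier of 8.2 kcal/mol in electronic energy above the complex of the two partners at B3LYP-D3(BJ)/def2-TZVP//B3LYP-D3(BJ)/def2-SVP in the gas phase. The last figure is a barrier of 1.4 kcal/mol in electronic energy above the separated molecules at B3LYP-D3(BJ)/def2-TZVP//B3LYP-D3(BJ)/def2-SVP in the gas phase. The blind forecast of 11.0 kcal/mol for the barrier in electronic energy above the separated molecules at B3LYP-D3(BJ)/def2-TZVP//B3LYP-D3(BJ)/def2-SVP in the gas phase was 9.6 kcal/mol too high. For steps of this kind the more reliable ωB97M-V/def2-TZVP puts the reaction energy about 11 kcal/mol lower than B3LYP-D3(BJ)/def2-TZVP does, which would make it about -54 kcal/mol for this step.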